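Read the groups off the reacting atoms in `Br[c:9]1o[cH:6][cH:2][cH:4]1.CCC(=O)/[CH:5]=[CH:1]\C>>CCC(=O)[C@H:5]1[C@H:6]2O[C@:9](Br)([CH:4]=[CH:2]2)[C@H:1]1C`. On the ring, C9 carries the bromine and stands next to the ring oxygen. C6 stands on the other side of that oxygen and carries a hydrogen. In the open-chain partner, C5 carries the propanoyl group and C1 carries a methyl group. What has to change? Two bonds form: C9-C1 and C6-C5. C1-C5 drops to a single bond, and so do C9-C4 and C2-C6, while C4-C2 rises to a double bond. The ring oxygen ends up linking C9 and C6 across the new carbocycle. As drawn, from left to right, this step is a Diels-Alder reaction. The transition state in the calculation is exo.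

So how high is the saddle point? Does its barrier stay put when you change the kind of energy? And does it matter where you start counting? You need a convention before anything else: what follows is electronic energy at ωB97M-V/def2-TZVP on geometries from B3LYP-D3(BJ)/def2-SVP in the gas phase, with each barrier counted from the separated molecules, wherever nothing else is named. For this step the calculation gives a 21.2 kcal/mol barrier in electronic energy above the separated molecules at ωB97M-V/def2-TZVP//B3LYP-D3(BJ)/def2-SVP in the gas phase.

Now walk along the kinds of energy. The next one brings a 22.4 kcal/mol barrier in electronic energy with zero-point energy above the separated molecules at ωB97M-V/def2-TZVP//B3LYP-D3(BJ)/def2-SVP in the gas phase. Enthalpy comes after that, with a 21.8 kcal/mol barrier in enthalpy above the separated molecules at ωB97M-V/def2-TZVP//B3LYP-D3(BJ)/def2-SVP in the gas phase. And free energy? Here the step carries a 36.3 kcal/mol barrier in free energy (harmonic, 1 atm) above the separated molecules at ωB97M-V/def2-TZVP//B3LYP-D3(BJ)/def2-SVP in the gas phase. The treatment of the low modes is next, and there you find a 36.8 kcal/mol barrier in free energy (low modes after Grimme, 1 atm) above the separated molecules at ωB97M-V/def2-TZVP//B3LYP-D3(BJ)/def2-SVP in the gas phase.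

What is left to choose? The standard state of a free energy for dissolved molecules is the agreed concentration, the same for every species, at which that free energy is counted. Take that reference and the step shows a 34.4 kcal/mol barrier in free energy (harmonic, 1 M) above the separated molecules at ωB97M-V/def2-TZVP//B3LYP-D3(BJ)/def2-SVP in the gas phase. Keep it and turn to the other treatment of the low modes, and you read a 34.9 kcal/mol barrier in free energy (low modes after Grimme, 1 M) above the separated molecules at ωB97M-V/def2-TZVP//B3LYP-D3(BJ)/def2-SVP in the gas phase.

From where do you count? Everything so far starts from the separated molecules. The two partners also form a complex, and from that minimum the step has a 27.1 kcal/mol barrier in electronic energy above the complex of the two partners at ωB97M-V/def2-TZVP//B3LYP-D3(BJ)/def2-SVP in the gas phase. The same complex, in free energy, gives a 31.2 kcal/mol barrier in free energy (harmonic, 1 M) above the complex of the two partners at ωB97M-V/def2-TZVP//B3LYP-D3(BJ)/def2-SVP in the gas phase.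

How far apart do the two zeros lie? Counted from the complex of the two partners the barrier in electronic energy at B3LYP-D3(BJ)/def2-SVP in the gas phase is 7.9 kcal/mol higher than counted from the separated molecules. Keep basis-set superposition in mind: with a double-zeta basis, partners that sit close use each other's basis functions, so the complex and the saddle point both come out a few kcal/mol too low relative to the separated molecules.

Where does the step lead? The step has a -0.9 kcal/mol reaction energy in electronic energy between the minima at the two ends of the path at B3LYP-D3(BJ)/def2-SVP in the gas phase. It shows a -9.2 kcal/mol reaction energy in electronic energy between the minima at the two ends of the path at ωB97M-V/def2-TZVP//B3LYP-D3(BJ)/def2-SVP in the gas phase.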